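Which bonds change in the step `[H]/[N:4]=[CH:9]/[N:7]=[CH2:3].C[CH3:6]>>C[CH2:6][CH2:3]/[N:7]=[CH:9]\[NH2:4]`, how high is its barrier, and how does the path run from one end to the other?

C3 is a methylene end, double-bonded to N7. N7 is joined to C9, which carries one hydrogen, and C9 is double-bonded to N4, which also bears a hydrogen. The partner is ethane: C6 carries a methyl group and the hydrogen H6. Across the step, C3-C6 forms, N4-H6 forms and C6-H6 breaks. C3-N7 drops to a single bond, N4-C9 drops to a single bond, and C9-N7 rises to a double bond. At the transition state the reacting atoms C3, N7, C9, N4, H6 and C6 form a ring of six atoms.

The forecaster reasoned that the carbon-hydrogen bond of ethane would be strong and unpolarized. It reasoned that ethane would have no lone pair or pi system to stabilize partial charge. The forecaster concluded that the electrophilic C3 and the basic N4 could not make up for the cost of cleaving that bond without a catalyst. The forecaster expected C6-H6 to change before C3-C6. It reasoned that N4 would be the best-positioned acceptor and that hydrogen would move most easily. The forecaster thought the step should be exothermic, since a carbon-carbon bond and a nitrogen-hydrogen bond would replace a carbon-hydrogen bond and a carbon-nitrogen pi bond. It reasoned that a step exothermic despite its barrier should have a transition state roughly midway along the path. A cyclic event with no intermediate should give a path in one stage.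

For the numbers that come next, energies are given in electronic energy at B3LYP-D3(BJ)/def2-SVP in the gas phase, unless something else is named, and a barrier is counted from the complex of the two partners. As to the bonds, charges are IAO charges and bond orders are Wiberg bond orders in the IAO basis.

The three bonds to watch are C3-C6, N4-H6 and C6-H6, and at 26% of the stretch of the path in which the bonds change the electronic energy at B3LYP-D3(BJ)/def2-SVP in the gas phase is 26.4 kcal/mol above the complex of the two partners, with C3-C6 at 2.41 Å (bond order 0.09), N4-H6 at 1.65 Å (0.12), C6-H6 at 1.11 Å (0.79).

Where does the transition state lie, and how do these bonds stand there? At 43% of that stretch the energy is 38.7 kcal/mol, with C3-C6 at 2.31 Å (bond order 0.34), N4-H6 at 1.29 Å (0.47), C6-H6 at 1.41 Å (0.41). The blind forecast that the transition state would be central holds: judged by how far the bond changes have come, the transition state is central.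

How high is the saddle point? The calculation gives a barrier of 38.7 kcal/mol in electronic energy above the complex of the two partners at B3LYP-D3(BJ)/def2-SVP in the gas phase. Beside it stands a barrier of 44.0 kcal/mol in electronic energy above the complex of the two partners at ωB97M-V/def2-TZVP//B3LYP-D3(BJ)/def2-SVP in the gas phase. On the height of the climb, the blind forecast of 55.0 kcal/mol for the barrier in electronic energy above the complex of the two partners at B3LYP-D3(BJ)/def2-SVP in the gas phase lies 16.3 kcal/mol over the calculated value.

Do the bonds change together or one after the other? C6-H6 reaches half of its change at 42% of the stretch of the path in which the bonds change, N4-H6 reaches half of its change at 43% of that stretch, and C3-C6 reaches half of its change at 50% of that stretch. C6-H6 is further along than C3-C6 at the transition state. On the sequence: the blind forecast that C6-H6 would change before C3-C6 along the path has the numbers leaning in its favour: they put C6-H6 ahead, though not by enough on every measure for a firm call. The forecast that the path would run in one stage holds: the path has a single stage.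

For C3-C6, N4-H6 and C6-H6 once more, at 76% of the stretch of the path in which the bonds change the electronic energy at B3LYP-D3(BJ)/def2-SVP in the gas phase is 18.1 kcal/mol above the complex of the two partners, with C3-C6 at 2.09 Å (bond order 0.79), N4-H6 at 1.02 Å (0.84), C6-H6 at 1.82 Å (0.05).

The point at 76% of that stretch is not the path's end: its energy stands 42.4 kcal/mol above the minimum at the product end of the path. The path as a whole has a reaction energy of -24.3 kcal/mol in electronic energy between the minima at the two ends of the path at B3LYP-D3(BJ)/def2-SVP in the gas phase.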